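Question: which bonds change in this step, and what does the calculation give for its barrier? The step is drawn as `C[c:7]1[cH:5][cH:6]c(=O)o[cH:8]1.Br[C:2]#[CH:3]>>C[C:7]1=[CH:5][C@H:6]2C(=O)O[C@@H:8]1[C:2](Br)=[CH:3]2`. As drawn, from left to right, this step is a Diels-Alder reaction of a 2-pyrone with an alkyne. In the pyrone `C[c:7]1[cH:5][cH:6]c(=O)o[cH:8]1`, C6 carries one hydrogen and stands next to the carbonyl carbon, and C8 carries one hydrogen and stands next to the ring oxygen. The methyl group sits on C7, the ring neighbour of C8, and C5, which carries one hydrogen, links C7 to C6. In the alkyne `[CH:3]#[C:2]Br`, C2 bears the bromine and C3 bears a hydrogen. Two bonds form, C6-C3 and C8-C2, and C8-C2 joins the bromine-bearing carbon to the oxygen-bearing one. C6-C5 drops to a single bond, C7-C8 drops to a single bond, C5-C7 rises to a double bond and C3-C2 drops to a double bond. In the product `C[C:7]1=[CH:5][C@@H:6]2[CH:3]=[C:2](Br)[C@H:8]1OC2=O`, C6 and C8 are bridgeheads joined by three bridges: the carbonyl carbon with the ring oxygen, C5 with C7, and C3 with C2. A solvent model enters by single points alone, on the geometries optimised in the gas phase; the zero of every barrier is the separated molecules; barriers are told in electronic energy, at B3LYP-D3(BJ)/def2-SVP. This step's barrier is 17.9 kcal/mol in the gas phase and 18.4 kcal/mol in a conductor-like polarizable continuum model of toluene, and the shift is +0.5 kcal/mol. Among the steps counted for the class, 389 in all, the shift of the barrier has +0.7 kcal/mol as its median and +0.3 kcal/mol to +1.2 kcal/mol as the span of eight in ten; this step belongs to those counted and lies within that span. If a further step of this class is in question, the estimate of the barrier in the conductor-like model of toluene is the value in the gas phase plus 0.7 kcal/mol; that estimate has a margin of 0.5 kcal/mol (so far does the span reach from its median); what the margin covers is the shift's spread among the counted steps, not a model's error; with 0.5 kcal/mol of margin on 0.7 kcal/mol, eight cases of ten share the sign of the shift, while its size runs from +0.3 kcal/mol to +1.2 kcal/mol. With this step's own numbers the rule reads 17.9 kcal/mol plus 0.7 kcal/mol, or 18.6 kcal/mol, and the calculation in the conductor-like model of toluene has 18.4 kcal/mol; the gap, 0.2 kcal/mol, lies inside the margin; without the 0.7 kcal/mol of the rule the gap is 0.5 kcal/mol.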